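At the reactant end of the path, before any bond has started to change, the molecule is a single five-membered ring carrying one side chain. The reaction as drawn is `C[C@H](CC#N)[c:5]1[n:2][s:1][c:7](=O)[o:6]1>>C[C@H](CC#N)[C:5]#[N+:2][S-:1].O=[C:7]=[O:6]`. The step drawn here, read from left to right, is a loss of carbon dioxide from a 1,3,4-oxathiazol-2-one to a nitrile sulfide. The ring runs S1, N2, C5, O6, C7 and closes back on S1. It holds two carbons, C5 and C7, and one atom each of nitrogen, oxygen and sulfur. Inside the ring C5 is bonded to N2 and O6, and outside it C5 carries the side chain. Inside the ring C7 is bonded to S1 and O6, and outside it C7 carries a carbonyl oxygen. O6 is the bridge between the two ring carbons. N2 and S1 are neighbours, and neither bears a substituent. The side chain is attached to C5 through a stereocentre, a carbon bearing a hydrogen, a methyl group and a methylene that ends in a cyano group. This stereocentre stands next to the reacting atom C5, and none of its own bonds changes in the step.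

Two bonds of the ring break in this step. C5-O6 breaks, and C5 is left with no oxygen. S1-C7 breaks, and C7 is left with no sulfur. The ring is then open at both places and falls apart into two molecules, and no new bond forms between atoms that were separate in the reactant. On one side, C7-O6 rises to a double bond. C7 now stands between two oxygens as carbon dioxide, with O6 and the former carbonyl oxygen each joined to it by a double bond. On the other side, C5-N2 is drawn as a triple bond in the product. N2 stays bonded to S1, and the three atoms C5, N2 and S1 form a chain with sulfur at its end. The drawing gives this chain formal charges, plus on N2 and minus on S1, while the reactant and carbon dioxide carry none. The side chain stays on C5, and its cyano group is drawn unchanged on both sides. One molecule enters the step and two leave it.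

A bond's progress is the share made of its change in Wiberg bond order from end to end of the path; the energies, electronic, in the gas phase, at B3LYP-D3(BJ)/def2-SVP, count from the minimum at the reactant end of the path. This step's barrier is 33.3 kcal/mol and its reaction energy +10.1 kcal/mol. The saddle point has C5-O6 at 2.06 Å (bond order 0.25) and S1-C7 at 2.19 Å (bond order 0.53). On the mean the two breaking bonds have come 63% of their way at the saddle point; the 44 steps of its class computed alike show a median of 62%, eight of ten between 61% and 63%: this step lies at the upper edge of that span. Of these steps the half with a reaction energy of +8.6 kcal/mol or under has its saddle points at a median of 62%, the other half at 62%: in this class the two halves do not part clearly; this step is of the more uphill half. Its class beside two others computed alike, in the order of their median reaction energies; each gives that median and the median of how far the bonds have come at the saddle points: 120 steps of the kind an epoxidation of an alkene by a peracid (the Prilezhaev reaction): -52.6 kcal/mol, 28%; 54 steps of the kind a ring closure of an alpha-diazoimine to a 1,2,3-triazole: -22.4 kcal/mol, 20%; this step's own class, 44 steps: +8.6 kcal/mol, 62%. In 100 of every 100 steps of this step's class the bond that stands in C5-O6's place is further along at the saddle point than the one in S1-C7's, in 0 the other way round; in 0 the two are level or no call can be made; in this step C5-O6 is the further along.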